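`F/[CH:5]=[CH:4]/[CH2:1][B:9](Cl)Cl`

Two chlorine atoms sit on B9, and B9 is bonded to the methylene carbon C1. Next to C1 stands C4, which carries one hydrogen and is double-bonded to C5. C5 carries the fluorine and one hydrogen. The step as drawn is `F/[CH:5]=[CH:4]/[CH2:1][B:9](Cl)Cl>>F[C@H:5]([CH:4]=[CH2:1])[B:9](Cl)Cl`. B9-C5 forms and B9-C1 breaks, while C1-C4 rises to a double bond and C4-C5 drops to a single bond. On the right, fluorine and boron share C5, and C1 is a terminal methylene.

The step drawn here, read from left to right, is a 1,3-borotropic shift of an allylboron compound.

From the structures one would expect the empty p orbital on B9 to overlap with the pi system of the neighbouring double bond. The forecaster pictured a bridged transition state with boron above the allyl unit, roughly between C1 and C5. The forecaster argued that the same orbital losing C1 would be gaining C5. The two bonds should then change together in a single motion through one saddle, with neither leading. The forecaster judged that the symmetric bridged geometry should keep the transition state central. The forecaster also expected the shift to be facile.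

The level is B3LYP-D3(BJ)/def2-SVP in the gas phase and the energies are given in electronic energy, unless something else is named; a barrier is counted from the minimum at the reactant end of the path. Bond orders are Wiberg bond orders in the IAO basis.

Look at B9 and the two carbons C5 and C1: at 1% of the stretch of the path in which the bonds change the electronic energy at B3LYP-D3(BJ)/def2-SVP in the gas phase is 11.4 kcal/mol above the minimum at the reactant end of the path, with B9-C5 at 2.56 Å (bond order 0.11), B9-C1 at 1.57 Å (0.96).

Turn then to B9-C5 and B9-C1 on the way up: at 51% of that stretch the energy is 28.1 kcal/mol, with B9-C5 at 1.86 Å (bond order 0.50), B9-C1 at 1.74 Å (0.69).

The point at 51% of that stretch is not the path's end: its energy stands 22.7 kcal/mol above the minimum at the product end of the path. The calculation gives a reaction energy in electronic energy between the minima at the two ends of the path at B3LYP-D3(BJ)/def2-SVP in the gas phase that comes to 5.4 kcal/mol.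

Where on this stretch does the transition state lie? The transition state comes at 60% of the stretch of the path in which the bonds change. The blind forecast that the transition state would be central holds: judged by how far the bond changes have come at the transition state, 56% on average (under 40% early, over 60% late), the transition state is central; the per cent of the stretch says where it lies on the way, which is another measure.

And at the transition state itself, which of the two bonds on B9 has come further? B9-C5 is further along than B9-C1 at the transition state.

Where does each of them reach the midpoint of its change? B9-C5 reaches half of its change at 50% of the stretch of the path in which the bonds change, and B9-C1 reaches half of its change at 62% of that stretch. As for the sequence of the two bonds on B9, the blind forecast that the two bonds would change together along the path has the numbers leaning against it: they put B9-C5 ahead, though not by enough on every measure for a firm call. Concerning the shape of the path, the forecast that the path would run in one stage holds: along the path the bonds change in one stage.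

How high is the barrier? The computed energies at the second level show a barrier of 26.8 kcal/mol in electronic energy above the minimum at the reactant end of the path at ωB97M-V/def2-TZVP//B3LYP-D3(BJ)/def2-SVP in the gas phase. Along the path itself the energies give a barrier of 29.5 kcal/mol in electronic energy above the minimum at the reactant end of the path at B3LYP-D3(BJ)/def2-SVP in the gas phase. The blind forecast of 17.0 kcal/mol for the barrier in electronic energy above the minimum at the reactant end of the path at B3LYP-D3(BJ)/def2-SVP in the gas phase came out 12.5 kcal/mol too low.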